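In the reaction `c1cc(ccc1)CN(C)[C:7](=[CH2:1])c1cccn1C.[CH:2]1CCCCC1>>c1(ccccc1)CN(C)[C:7]([CH2:1][CH:2]1CCCCC1)c1cccn1C`, C7 of the substrate bears two groups: a nitrogen that carries a methyl and a benzyl group, and a pyrrole ring, bound through the carbon next to its nitrogen, which in turn bears a methyl group. C1, the other carbon of the double bond, is a methylene end with no substituent. The cyclohexyl radical offers C2, its radical carbon, which carries one hydrogen. As drawn, the step is an attack of a carbon radical at the unsubstituted end of a vinyl arene. Between the two sides C1-C2 forms and C1-C7 becomes a single bond; in the product C7 is drawn as the radical carbon.

How high is the barrier of this step, and how many figures can one saddle point carry? Which kind of energy is quoted, and from which zero is it counted?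

For what follows, the measure is gas-phase electronic energy, from the isolated molecules, if nothing else is said. Both geometries and energies come from a neural network potential named OrbMol v2. In the calculation the saddle point carries a barrier of 3.8 kcal/mol above the separated molecules, in electronic energy. The barrier is that of one starting conformer.

What becomes of that figure when vibrations enter the energy? The treatment of low modes after Grimme places the entropy of each vibration between that of a harmonic oscillator and that of a free rotor, closer to the rotor the softer the vibration, while zero-point energy and enthalpy stay harmonic. With it, the same saddle point carries a barrier of 18.4 kcal/mol above the separate molecules, in free energy (298 K, 1 atm, low modes after Grimme). The barrier measured from the separated molecules goes up by 14.6 kcal/mol as free energy replaces electronic energy.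

A second question concerns the zero of the count. Two reactants offer two starting points: the two molecules taken apart, or the two partners taken as one unit. On the second count the saddle point carries a barrier of 8.5 kcal/mol above the complex of both partners, in electronic energy. The electronic barrier is 4.7 kcal/mol higher from the partners' complex than from the separate molecules. Beside this figure stands a barrier of 10.4 kcal/mol above the partners' complex, in free energy.

The step has a reaction energy of -25.8 kcal/mol between the minima at either end (the zero here is the complex, not the separate molecules), in electronic energy. The potential imitates ωB97M-V in def2-TZVPD. The energy of the separated reactants was raised by four tenths of a kcal/mol, a shift fitted to DFT on related steps.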